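The question is which paths lead from `F[C:3]([CH:5]=[CH2:1])=[CH2:7]` and `c1coc(C[CH:4]=[O:6])c1` to a six-membered ring, and how high a barrier each path has. In the fluorinated molecule, fluorine sits on C3, an inner carbon of the chain C7, C3, C5, C1. C7 is the methylene end bonded to that fluorine-bearing carbon, and C1 is the methylene end bonded to C5, which carries a hydrogen. In the other molecule, C4 carries the doubly bonded O6, one hydrogen and a methylene group that leads to a furan ring.

Each end of the chain must bond to one atom of the carbon-oxygen double bond, and two bonds form in each path. The fork lies in which end meets which atom. In the meta orientation, C7-C4 and C1-O6 form, as in `F[C:3]([CH:5]=[CH2:1])=[CH2:7].c1coc(C[CH:4]=[O:6])c1>>F[C:3]1=[CH:5][CH2:1][O:6][C@H:4](Cc2ccco2)[CH2:7]1`. In the para orientation, C1-C4 and C7-O6 form, as in `F[C:3]([CH:5]=[CH2:1])=[CH2:7].c1coc(C[CH:4]=[O:6])c1>>F[C:3]1=[CH:5][CH2:1][C@H:4](Cc2ccco2)[O:6][CH2:7]1`. The meta ring runs C3, C5, C1, O6, C4, C7, and the para ring runs C3, C5, C1, C4, O6, C7. Each orientation also goes by two names, endo and exo: endo meta and exo meta lead to `F[C:3]1=[CH:5][CH2:1][O:6][C@H:4](Cc2ccco2)[CH2:7]1` and `F[C:3]1=[CH:5][CH2:1][O:6][C@@H:4](Cc2ccco2)[CH2:7]1`, while endo para and exo para both lead to `F[C:3]1=[CH:5][CH2:1][C@H:4](Cc2ccco2)[O:6][CH2:7]1`. The meta products as drawn are mirror images, but the hand shown is arbitrary: each path, meta or para, gives both enantiomers of its product. In all four, C3-C5 rises to a double bond, and C7-C3, C5-C1 and C4-O6 each drop to a single bond. Which orientation carries the lower barrier, and does the endo or exo name make a difference within an orientation?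

The answer starts at the transition states, where the reacting atoms form a ring of six atoms. Bond orders are Wiberg bond orders in the IAO basis, at B3LYP-D3(BJ)/def2-SVP. How long are the new bonds there, and how far have they come? In the meta orientation, the optimised saddle point has C7-C4 at 2.03 Å and C1-O6 at 2.05 Å at the transition state of the endo meta path, and the two forming bonds have made 42% of their change in bond order on average. The para orientation brings C1-C4 at 2.06 Å and C7-O6 at 2.02 Å at the transition state of the exo para path, and the two forming bonds have made 42% of their change in bond order on average. Its other name goes with C1-C4 at 1.99 Å and C7-O6 at 2.06 Å at the transition state of the endo para path, and the two forming bonds have made 43% of their change in bond order on average. Back in the meta orientation, the remaining name goes with C7-C4 at 2.06 Å and C1-O6 at 2.04 Å at the transition state of the exo meta path, and the two forming bonds have made 41% of their change in bond order on average. Where do these structures stand along their paths? The transition state is central in all four paths.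

How high are the four barriers? Unless the sentence names something else, read every energy as electronic energy at ωB97M-V/def2-TZVP on geometries from B3LYP-D3(BJ)/def2-SVP in the gas phase and every barrier as measured from the separated molecules. In rising order of the barrier in electronic energy above the separated molecules at ωB97M-V/def2-TZVP//B3LYP-D3(BJ)/def2-SVP in the gas phase: the endo meta path, 23.8 kcal/mol, and the exo meta path, 24.0 kcal/mol, about the same; the endo para path, 26.7 kcal/mol; the exo para path, 28.9 kcal/mol.

Now the two meta paths side by side: the barrier in electronic energy above the separated molecules at ωB97M-V/def2-TZVP//B3LYP-D3(BJ)/def2-SVP in the gas phase of the exo meta path and that of the endo meta path lie 0.2 kcal/mol apart, which counts as about the same. The endo meta path and the exo meta path lie too close to name a winner. Turning to the para orientation, the barrier in electronic energy above the separated molecules at ωB97M-V/def2-TZVP//B3LYP-D3(BJ)/def2-SVP in the gas phase of the endo para path lies 2.9 kcal/mol above that of the endo meta path. With the other para name, the barrier in electronic energy above the separated molecules at ωB97M-V/def2-TZVP//B3LYP-D3(BJ)/def2-SVP in the gas phase of the exo para path lies 5.1 kcal/mol above that of the endo meta path.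

The two sides of each reaction remain to be compared: in rising order of the reaction energy in electronic energy between the separate, relaxed molecules of the two sides at ωB97M-V/def2-TZVP//B3LYP-D3(BJ)/def2-SVP in the gas phase: the endo meta path, -29.6 kcal/mol, and the exo meta path, -29.6 kcal/mol, about the same; the endo para path, -28.2 kcal/mol, and the exo para path, -28.2 kcal/mol, about the same. Does the reaction energy go along with the barrier here?

Among the four paths, in every pair that differs in both, the lower barrier in electronic energy above the separated molecules at ωB97M-V/def2-TZVP//B3LYP-D3(BJ)/def2-SVP in the gas phase goes with the lower reaction energy between the separate, relaxed molecules of the two sides; in one further pair the barrier differs though the reaction energy does not.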